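How high is the barrier of the step `Cc1cc(C#N)c[c:5]([N:9]=[N+:6]=[N-:8])[n:7]1>>Cc1cc(C#N)c[c:5]2[n:9][n:6][n:8][n:7]12`, how long is N7-N8 at its transition state, and where on the path does that transition state lie?

The forecaster could see the structures, the bonds that change, the level of theory and the medium, and it could see no number of the calculation. The step drawn here, read from left to right, is an azide-tetrazole ring closure.

The structures alone settle the connectivity. The reactant has a six-membered ring with one ring nitrogen, and that ring carries a methyl group, a cyano group and an azide chain. N7 is the ring nitrogen. C5 stands next to it and bears the chain N9, N6, N8, with N8 at the free end. The methyl group sits on the other ring carbon beside N7, and the cyano group sits on the far side of the ring. One new bond forms, N7-N8. In the product N8 is joined to both N6 and N7, so the chain has become part of a new ring. The product has a five-membered ring fused to the six-membered one.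

The forecaster reasoned that the lone pair of N7 would attack the end of the azide while the chain bent. It expected the methyl group to help that attack a little. The forecaster reasoned that the cyano group would reduce the availability of the lone pair. It concluded that the cyano group would outweigh the methyl group, giving a barrier somewhat above that of the azide without these two groups. The forecaster judged that the closure would need substantial bending of the azide and that the new bond would be only partly formed at the saddle point. It concluded that the transition state would be central. It expected N7-N8 there to lie well inside the sum of the van der Waals radii and still clear of the product distance.

Now to the calculation. Unless the sentence names something else, read every energy as electronic energy at ωB97M-V/def2-TZVP on geometries from B3LYP-D3(BJ)/def2-SVP in the gas phase and every barrier as measured from the minimum at the reactant end of the path. The path has a single stage. The step comes with a reaction energy that comes to -4.8 kcal/mol between the minima at the two ends of the path, in electronic energy at ωB97M-V/def2-TZVP//B3LYP-D3(BJ)/def2-SVP in the gas phase. The calculation arrives at a barrier that comes to 20.1 kcal/mol above the minimum at the reactant end of the path, in electronic energy at ωB97M-V/def2-TZVP//B3LYP-D3(BJ)/def2-SVP in the gas phase. The blind forecast of 23.0 kcal/mol for the barrier in electronic energy above the minimum at the reactant end of the path at ωB97M-V/def2-TZVP//B3LYP-D3(BJ)/def2-SVP in the gas phase came out 2.9 kcal/mol too high.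

Next is the geometry of the new bond. The optimised structures place N7-N8 at 1.35 Å at the product end of the path. Against that stands N7-N8 at 1.99 Å at the transition state. The forecast of 2.00 Å for N7-N8 came out 0.01 Å too long, which counts as a hit.

The remaining question is the position of the saddle point on the path. By bond order is meant the Wiberg bond order in the IAO basis, by charge the IAO charge, at B3LYP-D3(BJ)/def2-SVP. The computed structure has a bond order of 0.44 for N7-N8 at the transition state, a bond order of 1.19 for C5-N9 and a bond order of 2.10 for N6-N8. N7-N8 has covered 36% of the way to its product bond order. The blind forecast that the transition state would be central does not hold: the saddle point is early.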